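`C[Si](C)(C)[C:4](C)=[C:7]=O.FC(F)[CH:5]=[O:1]`

Let's start at the board with what sits on the reacting atoms. C4 carries a methyl group and a trimethylsilyl group, and a double bond ties it to C7, the carbon that holds the ketene oxygen. C5 is the aldehyde carbon, with one hydrogen and a difluoromethyl group on it, and O1 is its carbonyl oxygen. We write the step out as `C[Si](C)(C)[C:4](C)=[C:7]=O.FC(F)[CH:5]=[O:1]>>C[Si](C)(C)[C@@:4]1(C)[C:7](=O)[O:1][C@H:5]1C(F)F`. The step drawn here, read from left to right, is a [2+2] cycloaddition of a ketene with a carbonyl compound to a beta-lactone. Reading across, C4-C5 forms, C7-O1 forms, C4-C7 drops to a single bond and C5-O1 drops to a single bond. The product holds a four-membered ring.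

What should we make of this before any energy goes on the board? The forecaster reasoned that the electron-poor aldehyde would help the barrier. It expected the new quaternary carbon next to silicon and the closing of the four-membered ring to work against that. For the overall energy, the forecaster reasoned that the step would trade two pi bonds for two sigma bonds. It expected the loss of the aldehyde carbonyl and the four-membered ring to hold back the energy released.

So how high is the saddle point, and where do we start counting? Barriers are counted from the separated molecules; unless something else is named they are given in electronic energy, in the gas phase, at ωB97M-V/def2-TZVP//B3LYP-D3(BJ)/def2-SVP. The calculation gives a 23.7 kcal/mol barrier in electronic energy above the separated molecules at ωB97M-V/def2-TZVP//B3LYP-D3(BJ)/def2-SVP in the gas phase. On the height of this climb, the blind forecast of 22.0 kcal/mol for the barrier in electronic energy above the separated molecules at ωB97M-V/def2-TZVP//B3LYP-D3(BJ)/def2-SVP in the gas phase was 1.7 kcal/mol too low, which counts as a hit.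

Our count can start from a second place as well. The same saddle point then carries a 28.9 kcal/mol barrier in electronic energy above the complex of the two partners at ωB97M-V/def2-TZVP//B3LYP-D3(BJ)/def2-SVP in the gas phase. Counted from the complex of the two partners the barrier in electronic energy at B3LYP-D3(BJ)/def2-SVP in the gas phase is 9.1 kcal/mol higher than counted from the separated molecules. Keep basis-set superposition in mind: with a double-zeta basis, partners that sit close use each other's basis functions, so the complex and the saddle point both come out a few kcal/mol too low relative to the separated molecules.

Now we hold the geometries fixed and change only the method. With the saddle point and the minima on both sides kept as optimised at B3LYP-D3(BJ)/def2-SVP, the barrier in electronic energy above the separated molecules in the gas phase comes to 21.2 kcal/mol at B3LYP-D3(BJ)/def2-SVP, 24.1 kcal/mol at ωB97X-D/6-311+G(d,p), 22.2 kcal/mol at ωB97X-D/def2-SVP, 26.2 kcal/mol at ωB97X-D/def2-TZVP and 23.7 kcal/mol at ωB97M-V/def2-TZVP. Two of these deserve a line of their own. Set against B3LYP-D3(BJ)/def2-SVP, ωB97X-D/6-311+G(d,p)//B3LYP-D3(BJ)/def2-SVP raises the barrier, counted from the separated molecules, by 2.9 kcal/mol, both in electronic energy in the gas phase. Set against B3LYP-D3(BJ)/def2-SVP, ωB97X-D/def2-TZVP//B3LYP-D3(BJ)/def2-SVP raises the barrier, counted from the separated molecules, by 5.0 kcal/mol, both in electronic energy in the gas phase.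

Last come the continuum models, two for each of two media. Going from the gas phase to a conductor-like polarizable continuum model of acetonitrile at B3LYP-D3(BJ)/def2-SVP, in electronic energy, lowers the barrier, counted from the separated molecules, by 3.8 kcal/mol, and going from the gas phase to the SMD (solvation model based on density) continuum model of acetonitrile at B3LYP-D3(BJ)/def2-SVP, in electronic energy, lowers the barrier, counted from the separated molecules, by 3.3 kcal/mol. For the second medium, going from the gas phase to a conductor-like polarizable continuum model of toluene at B3LYP-D3(BJ)/def2-SVP, in electronic energy, lowers the barrier, counted from the separated molecules, by 1.9 kcal/mol, and going from the gas phase to the SMD (solvation model based on density) continuum model of toluene at B3LYP-D3(BJ)/def2-SVP, in electronic energy, moves the barrier, counted from the separated molecules, by 1.0 kcal/mol, which counts as about the same.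

Where does the step lead us? It ends with a reaction energy of -26.6 kcal/mol in electronic energy between the minima at the two ends of the path at ωB97M-V/def2-TZVP//B3LYP-D3(BJ)/def2-SVP in the gas phase. Beside it on the board we put a reaction energy of -23.9 kcal/mol in electronic energy between the minima at the two ends of the path at B3LYP-D3(BJ)/def2-SVP in the gas phase. The third figure for this step is a reaction energy of -31.9 kcal/mol in electronic energy between the separate, relaxed molecules of the two sides at ωB97M-V/def2-TZVP//B3LYP-D3(BJ)/def2-SVP in the gas phase. As for the overall energy change, the blind forecast of -22.0 kcal/mol for the reaction energy in electronic energy between the separate, relaxed molecules of the two sides at ωB97M-V/def2-TZVP//B3LYP-D3(BJ)/def2-SVP in the gas phase was 9.9 kcal/mol too high.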